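The forecaster had the two drawn structures, the list of bonds that change, and the method to be used. It had no energy, no distance and no geometry from the calculation. For the names, partner A is `[OH:1][CH:2]1[CH2:6]O1`, which bears O1, C2, C6 and H1, and partner B is `C[CH:3]=[O:5]`, which bears C3 and O5.

What the drawings say is plain enough. Partner A is a three-membered ring of one oxygen and two carbons, with a hydroxyl group on C2. Partner B is an aldehyde that carries a methyl group on C3. In the product, C6-C3 forms and H1-O5 forms, while C2-C6 breaks and O1-H1 breaks. The ring oxygen stays attached to both C2 and C6, so the ring opens into a chain that ends in a formate group. The reacting atoms O1, H1, O5, C3, C6 and C2 close a ring of six atoms at the transition state.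

The forecaster reasoned that the ring bond between the two carbons would have to stretch a good way to let C6 attack the aldehyde carbon. It thought that the hydrogen would have to move along with this, so that no charge would pile up in the gas phase. On that reasoning a real price in energy was expected, though the forecaster thought that the opening of the small ring would give some of it back. For the geometry, the forecaster expected the new carbon-carbon contact to be still long, as it would be in a cyclic arrangement of six atoms. It pictured the hydrogen roughly midway between the two oxygens. The forecaster judged that a strongly energy-releasing reaction would pull the transition state one way, and that the need to break the ring bond would pull it the other way. It guessed a central transition state from that balance.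

Now the geometry that the calculation finds. The saddle point shows 2.17 Å for C6-C3 and 1.13 Å for H1-O5 and 1.73 Å for C2-C6 and 1.28 Å for O1-H1 at the transition state. For reference, the path starts from a C2-C6 distance of 1.47 Å at the reactant end of the path and an O1-H1 distance of 0.98 Å. A word on terms: by bond order is meant the Wiberg bond order in the IAO basis, by charge the IAO charge, at B3LYP-D3(BJ)/def2-SVP. On the hydrogen, at the transition state, O1-H1 and H1-O5 are about equally far along. On the carbon side, C6-C3 stands at 37% of its change in bond order at the transition state, and C2-C6 stands at 43% of its change in bond order. Over the whole set, on average the four forming and breaking bonds stand at 50% of their change in bond order.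

Next the energies, and their convention: unless something else is named, an energy here is an electronic energy at M06-2X/def2-TZVP on geometries from B3LYP-D3(BJ)/def2-SVP in the gas phase, and a barrier is counted from the complex of the two partners. The calculation gives a barrier of 37.2 kcal/mol in electronic energy above the complex of the two partners at M06-2X/def2-TZVP//B3LYP-D3(BJ)/def2-SVP in the gas phase. The step as a whole comes out with a reaction energy of -37.4 kcal/mol in electronic energy between the minima at the two ends of the path at M06-2X/def2-TZVP//B3LYP-D3(BJ)/def2-SVP in the gas phase. Where the cost of the climb sits can be asked of each partner separately: the electronic distortion energy of partner A at B3LYP-D3(BJ)/def2-SVP in the gas phase, 59.5 kcal/mol, is larger than that of partner B, 12.5 kcal/mol.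

That leaves the four guesses, one at a time. On the carbon-carbon contact, the blind forecast of 2.12 Å for C6-C3 at the transition state came out 0.05 Å too short, which counts as a hit. On the hydrogen, the forecast of 1.30 Å for H1-O5 came out 0.17 Å too long. On the place of the saddle point along the path, the blind forecast that the transition state would be central holds: the transition state is central. On the height of the climb, the blind forecast of 30.0 kcal/mol for the barrier in electronic energy above the complex of the two partners at M06-2X/def2-TZVP//B3LYP-D3(BJ)/def2-SVP in the gas phase came out 7.2 kcal/mol too low.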